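Take the structures as drawn, `CC(C)(C)[C:5]([CH+]/[CH:8]=[CH:1]/F)=[CH2:2]>>CC(C)(C)[C+:5]1C=[CH:8][C@H:1](F)[CH2:2]1`, and read off what sits at the reacting atoms: a fluorine and a hydrogen on C1, two hydrogens on C2, one hydrogen on C8, and a tert-butyl group on C5.

The step drawn here, read from left to right, is a 4 pi electrocyclic ring closure of a pentadienyl cation.

What is the reactant, then? You have an open chain of five carbons, running C2, C5, an unlabelled carbon, C8, C1, and the whole molecule carries one positive charge. That charge is drawn on the unlabelled carbon, which bears one hydrogen and stands between C5 and C8. On one side of it you find the double bond C2-C5, on the other the double bond C8-C1. So the charged carbon has a tert-butyl-bearing neighbour on one side and a plain neighbour on the other. C2 is the methylene end of the chain, and C1, with its fluorine, is the opposite end.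

Which bonds change? The two ends of the chain meet: C2-C1 forms, joining the methylene carbon to the fluorine-bearing carbon. C2-C5 drops to a single bond, and C8-C1 drops to a single bond. One bond forms here, and none breaks.

And what do you get? The product holds a new five-membered ring of C1, C2, C5, C8 and the unlabelled carbon. C1 is now a stereocentre, drawn with one defined configuration, and it keeps its fluorine and its hydrogen. C5 bears the tert-butyl group and the positive charge as drawn, and the one double bond of the ring joins C8 to the unlabelled carbon.

Electronic energies in the gas phase, barriers from the reactant at its lowest located minimum; both levels on geometries from B3LYP-D3(BJ)/def2-SVP.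

The barrier of this step: 7.7 kcal/mol at B3LYP-D3(BJ)/def2-SVP; 7.5 kcal/mol at B3LYP-D3(BJ)/def2-TZVP; the move, -0.2 kcal/mol.

Its class, 188 steps computed alike, has a median of 0.0 kcal/mol for that change, with eight of ten from -0.8 kcal/mol to +0.4 kcal/mol: this step lies inside that span.

Between B3LYP-D3(BJ)/def2-SVP and B3LYP-D3(BJ)/def2-TZVP the class's median move is small, 0.0 kcal/mol: on a next step of this class computed alike it is the allowance that counts: 0.8 kcal/mol around the barrier at B3LYP-D3(BJ)/def2-SVP with the median added, as in eight of ten or more of these steps.

This step's own sum, 7.7 kcal/mol, misses its barrier at B3LYP-D3(BJ)/def2-TZVP by 0.2 kcal/mol: within the allowance; with nothing added the two barriers lie 0.2 kcal/mol apart; this step is one of the 188 steps counted.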